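Two bonds have to be made in `O=[C:1]=[CH:3]Cl.C1C[CH:5]=[CH:9]O1>>O=[C:1]1[C@H:3](Cl)[C@H:5]2CCO[C@@H:9]12`: C3-C5 forms and C1-C9 forms. Two double bonds are spent on them: C3-C1 drops to a single bond and C9-C5 drops to a single bond. The carbon-oxygen double bond on C1 stays, and so does the carbon-chlorine bond on C3.

As a synthetic chemist I read the left side as a ketene and an enol ether, and the right side as a four-membered ketone. In chloroketene `O=[C:1]=[CH:3]Cl`, C1 stands between the oxygen and C3, and C3 carries the chlorine and one hydrogen. The partner, dihydrofuran `[CH:5]1=[CH:9]OCC1`, is a five-membered ring with one oxygen and one double bond. Of the two carbons of that double bond, C9 is attached to the ring oxygen and C5 to a methylene group.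

The labels pair up the ends: C1, the carbonyl carbon, goes onto C9, the carbon attached to oxygen, and C3, with its chlorine, goes onto C5. Walk round the new ring and you meet C1, C3, C5 and C9 in turn, then C1 again. The product `O=[C:1]1[C@H:3](Cl)[C@H:5]2CCO[C@@H:9]12` is a four-membered ketone fused to a five-membered ring with one oxygen, the two rings sharing one bond. That shared bond is C9-C5. The chlorine stands on C3, on one side of the carbonyl carbon C1, and the ring oxygen stands on C9, on the other side of C1. The drawn product has three stereocentres, at C3, C5 and C9.

Both new bonds belong to the same step, and that step has one saddle point. How high is it?

No structure was relaxed in a solvent: each number there rests on single points at the gas-phase geometries and is set against the gas phase; energies are electronic, at B3LYP-D3(BJ)/def2-SVP, the barrier counted from the complex of the two partners; 0.5 kcal/mol or less counts as about the same. For the two partners going over to the fused ketone, the calculation finds a barrier of 23.3 kcal/mol in the gas phase. In the conductor-like model acetonitrile lowers the barrier by 6.2 kcal/mol and toluene lowers it by 3.2 kcal/mol. In SMD acetonitrile lowers the barrier by 6.6 kcal/mol and toluene lowers it by 3.2 kcal/mol. For each solvent the two continuum models, the conductor-like one and SMD, give barriers within 0.5 kcal/mol of each other. The charges are IAO charges. The labelled atoms are C1 and C3 of the ketene and C5 and C9 of the ring double bond; at them C3-C5 forms, C1-C9 forms, C3-C1 drops to a single bond and C9-C5 drops to a single bond. Signs aside, the labelled atoms bear 0.38 e less charge at the transition state than at the reactant end of the path. Take 100 steps computed alike whose labelled atoms bear over 0.10 e less charge, signs aside, at the transition state: acetonitrile in the conductor-like model lowers the barrier in 31 of them, leaves it about the same in 36 and raises it in 33; this step is among the 31 with the lower barrier; in SMD acetonitrile lowers this step's barrier.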